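`C[C:3](=[NH:5])[CH3:1].[H]/[N:9]=[N:6]\[H]`

C1-C3 is the single bond that ties one methyl carbon of `C[C:3](=[NH:5])[CH3:1]` to the doubly bonded carbon C3, and it is one of the two bonds that the opening step breaks. The second reactant is `[H]/[N:9]=[N:6]\[H]`, two nitrogens joined by a double bond, each with one hydrogen. Written without labels, the two reactants are `CC(C)=N` and `[H]/N=N\[H]`. What has to change if a methyl group and a hydrogen of the one molecule are to be found on the two nitrogens of its counterpart? In step 1 H5-N9 and C1-N6 form and N5-H5 and C1-C3 break. The reacting atoms H5, N5, C3, C1, N6 and N9 form a ring of six atoms at the transition state.

That gives `[NH2:9][NH:6][CH3:1]` and `C[C:3]#[N:5]`, in plain form `CNN` and `CC#N`. The drawings can be read directly. The methyl carbon C1 now sits on N6, the former H5 sits on N9, and the bond between the two nitrogens is drawn single where it was double. What is left of the carbon-bearing reactant is a methyl group on C3 and a triple bond from C3 to N5, with no hydrogen on that nitrogen.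

How high does the saddle point between these two sides stand? All energies here are electronic energies, without zero-point or thermal corrections, at B3LYP-D3/TZVP in the gas phase; a barrier counts from the side before its step, each molecule optimised on its own. Energies: the RGD1 data set's own, at B3LYP-D3/TZVP; bond orders and charges: ours, at B3LYP-D3(BJ)/def2-SVP on its geometries; the set tied each saddle point to its reaction by a trained classifier and reports no path followed from any of them at a DFT level. For this exchange the calculation finds a barrier of 74.7 kcal/mol for step 1. The accompanying figure for the two sides is a reaction energy of -16.1 kcal/mol for step 1. The way back meets a reverse barrier of 90.8 kcal/mol for step 1.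

How far has each changing bond come in the one picture at the saddle point? A word on the measures: charges are IAO charges and bond orders are Wiberg bond orders in the IAO basis, at B3LYP-D3(BJ)/def2-SVP on the data set's geometries. The optimised structure has H5-N9 at 1.85 Å and C1-N6 at 1.91 Å and N5-H5 at 1.06 Å and C1-C3 at 2.22 Å at the saddle point of step 1. Of the two bonds that form, it shows H5-N9 with a bond order of 0.10 and C1-N6 with a bond order of 0.54. The two bonds that break appear as N5-H5 with a bond order of 0.79 and C1-C3 with a bond order of 0.37. The two multiple bonds of the ring come out as C3-N5 with a bond order of 2.13 and N6-N9 with a bond order of 1.58. These are numbers for one still picture, and nothing is claimed on anything between the pictures.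

The second step takes these two products as its reactants. Which of several like atoms carries a label into the next step is our convention, no finding; otherwise an atom keeps its label throughout. In `[NH2:9][NH:6][CH3:1]` the carbon C1 carries three hydrogens, one of them named H1, and N9 is the terminal nitrogen with two hydrogens. In `C[C:3]#[N:5]` C3 and N5 share the triple bond. Which atoms of the one molecule can add to the two atoms of that triple bond? In step 2 N9-C3 and H1-N5 form and C1-H1 and N6-N9 break. Here too the reacting atoms, N9, C3, N5, H1, C1 and N6, form a ring of six atoms at the transition state.

The products are `[NH:6]=[CH2:1]` and `C/[C:3](=[N:5]/[H])[NH2:9]`, in plain form `C=N` and `[H]/N=C(/C)N`. In the one-carbon product, C1 has two hydrogens and is joined to N6 by a double bond, and the nitrogen-nitrogen bond is gone. In the two-carbon product, C3 bears its methyl group, the amino nitrogen N9 with its two hydrogens, and a double bond to N5, which carries the former H1.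

The computed cost of this step is a barrier of 65.7 kcal/mol for step 2. Its two sides are set apart by a reaction energy of -17.3 kcal/mol for step 2. In the reverse direction stands a reverse barrier of 83.0 kcal/mol for step 2. The geometry puts N9-C3 at 1.51 Å and H1-N5 at 1.56 Å and C1-H1 at 1.19 Å and N6-N9 at 1.84 Å at the saddle point of step 2. The forming pair is found as N9-C3 with a bond order of 0.88 and H1-N5 with a bond order of 0.25. The breaking pair is found as C1-H1 with a bond order of 0.66 and N6-N9 with a bond order of 0.61. The two bonds whose drawn multiplicity changes appear as C3-N5 with a bond order of 2.03 and C1-N6 with a bond order of 1.20.

From the first structure to the last, by the labels: H5-N9, C1-N6, N9-C3 and H1-N5 are there at the end and were not at the start; N5-H5, C1-C3, C1-H1 and N6-N9 were there at the start and are not at the end.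

With both steps told, how do they stand on one common scale of energy? Each step is an entry of its own in the data set; we have joined them: one entry's product side is the next entry's reactant side, and its energies in the two entries agree within 0.05 kcal/mol. Whether a molecule would take this road, the numbers do not say. On the second saddle point: the products of step 1 lie 16.1 kcal/mol below the starting molecules; step 2's barrier is 65.7 kcal/mol; so its saddle point lies 49.6 kcal/mol above the starting molecules. On the closing side: the end of this chain lies 33.4 kcal/mol below the starting molecules. On the two barriers set side by side: step 1 has the largest barrier, 74.7 kcal/mol, which is also the largest rise to any later saddle point: judged by electronic energy, it is the slowest step of this chain. And for the top of the profile, the highest point of this chain is the saddle point of step 1, 74.7 kcal/mol above the starting molecules.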